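How high is the barrier for this step? Begin with the drawing.

`[Pd+:1](<-[P:5](C(C)(C)C)(c1c(-c2ccccc2)cccc1)C(C)(C)C)([c:4]1c2c([nH]c1-c1ccccc1)cc(C#N)c(C#N)c2)<-[OH:3][B-:6](O)([c:2]1cccs1)O>>[Pd:1]([c:2]1sccc1)(<-[P:5](c1ccccc1-c1ccccc1)(C(C)(C)C)C(C)(C)C)([c:4]1c(-c2ccccc2)[nH]c2c1cc(c(c2)C#N)C#N)<-[OH:3][B:6](O)O`

What happens here is an aryl transfer from boron to palladium (a transmetalation). On Pd1 you find the phosphorus P5, the oxygen O3 and the carbon C4 of an indole ring, which bears a phenyl group beside C4 and two cyano groups on its benzene ring. P5 belongs to biphenylyl di-tert-butylphosphine. Now look at the source of the figures you will meet below. Both geometries and energies are those of OrbMol v2, which is a neural network potential. On B6 you find O3, two further hydroxyl groups and the thienyl carbon C2, and O3 links the boron to the metal. C2 already touches Pd1 at the start, though the drawing shows no bond between the two. C2 leaves B6 for Pd1.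

The forecaster, who saw only this drawing, read a cationic palladium centre with a weak fourth contact and took the start for a preassembled complex, with much of the organizational cost already paid. The step seemed to need little beyond a slide of the metal toward the thienyl carbon inside a ring of Pd1, O3, B6 and C2. The electron-rich thienyl ring looked like a good nucleophile, and the forecaster felt the charge pull from negative boron toward electrophilic palladium favoured the transfer. A low barrier therefore seemed likely, limited mostly by ring strain and by the rotation of the thienyl ring, with the opposing phosphine and its tert-butyl groups adding a little. The forecaster pictured the saddle point as early to central. The final form seemed clearly downhill, as the charges cancelled and a true palladium-carbon bond and a neutral boric acid appeared, though the forecaster saw the weak contact through O3 and the lost carbon-boron bond tempering the gain.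

Now turn to the calculation. Gas-phase electronic energy is meant, measured from the starting form. The path climbs to a saddle point 4.4 kcal/mol above the start. The barrier belongs to a single initial conformer. The guess for the barrier, 8.0 kcal/mol, turned out 3.6 kcal/mol too high. Does the step run downhill? Counted from the start, the final form is 13.9 kcal/mol lower. The guess for the end minus the start, -15.0 kcal/mol, proved 1.1 kcal/mol too low. Seen from the far side, the step presents a return barrier of 18.3 kcal/mol. The potential imitates ωB97M-V in def2-TZVPD. Keep the forecast beside you as you read the geometry.

How far along is the transfer at the transition state? Pd1-C2 runs from 2.31 Å through 2.11 Å at the top of the barrier to 2.02 Å. On the forming bond at the saddle point the forecaster said 2.18 Å, which is 0.07 Å too long. In the starting form C2-B6 is 1.67 Å, at the top of the barrier 2.00 Å. For the breaking bond at the saddle point the guess came to 1.85 Å, 0.15 Å too short. At the top of the barrier C2 stands opposite P5, and O3 opposite C4. The sum of the three oxygen-boron-oxygen angles at B6 is 332° in the starting form, 345° at the top of the barrier and 360° in the final form. At the top of the barrier Pd1-P5 is 2.39 Å; it is 2.32 Å in the starting form and 2.46 Å in the final form. Pd1-C4 reads 1.99 Å at the top of the barrier, against 1.99 Å in the starting form and 1.98 Å in the final form. The angle C4-Pd1-O3 moves from 166° through 163° at the top of the barrier to 171°. Only this one step of the cycle was computed.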